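In `O[C:2](O)=[O:7].C[C:1](=O)[NH2:8]>>C[C:1](=O)[O:7][C:2](O)(O)[NH2:8]`, you have to make N8-C2 and C1-O7, and you have to break C1-N8. What is called its class here: steps of two public data sets, computed anew, whose bonds form, break and change in order between the same elements and in the same pattern as this one's.

What are the two molecules? One is carbonic acid, `O[C:2](O)=[O:7]`. Its central carbon, C2, carries two hydroxyl groups and a double bond to O7. The other is acetamide, `C[C:1](=O)[NH2:8]`. Here C1 carries a methyl group and a carbonyl oxygen, and it is joined to N8, the amino nitrogen with its two hydrogens.

Which atoms take part? From carbonic acid you need C2 and O7; from acetamide, C1 and N8. What happens to N8? C1-N8 breaks, and N8 takes up its new partner as N8-C2 forms. And O7? C1-O7 forms, and C2-O7 drops to a single bond, with O7 staying on C2.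

Do the hydrogens take part? As drawn, they stay where they are: N8 keeps both of its hydrogens, and the two hydroxyl groups on C2 keep theirs. The methyl group and the carbonyl oxygen also stay on C1, and neither of them has a bond that changes.

What do the reacting atoms look like at the saddle point? There, C1, O7, C2 and N8 form a ring of four atoms.

What is new in the product, `C[C:1](=O)[O:7][C:2]([NH2:8])(O)O`? O7 now bridges C1 and C2. C1 bears the methyl group, its carbonyl oxygen and O7, while C2 carries four single bonds, to N8, O7 and the two hydroxyl oxygens.

Counted from the separated molecules: electronic energies, gas phase, geometries from B3LYP-D3(BJ)/def2-SVP throughout. This step's barrier reads 46.9 kcal/mol at B3LYP/def2-SVP and 42.0 kcal/mol at B3LYP-D3(BJ)/def2-SVP, a move by -4.9 kcal/mol. Eight of ten of the 121 steps of its class computed alike show a move between -7.3 kcal/mol and -4.1 kcal/mol, with a median of -5.4 kcal/mol: this step lies inside that span. In eight of ten or more of these steps the class's median, added to the barrier at B3LYP/def2-SVP, gave the barrier at B3LYP-D3(BJ)/def2-SVP to within 1.9 kcal/mol: on a next step of the class computed alike allow for that much. This step's own sum, 41.5 kcal/mol, misses its barrier at B3LYP-D3(BJ)/def2-SVP by 0.5 kcal/mol: within the allowance; taken as it is, the barrier at B3LYP/def2-SVP misses that at B3LYP-D3(BJ)/def2-SVP by 4.9 kcal/mol; this step is itself among the 121 steps counted.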